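`COC[C:2]1=[CH:5][CH:1]=[CH:8][C@H:3]1[B:6](C)C>>COC[C:2]1=[CH:3][C@H:8]([B:6](C)C)[CH:1]=[CH:5]1`

`C[B:6](C)[C@H:3]1[CH:8]=[CH:1][CH:5]=[C:2]1Br>>C[B:6](C)[C@@H:8]1[CH:3]=[C:2](Br)[CH:5]=[CH:1]1`

The two reactions drawn here belong to one class: read from left to right, each is a [1,5]-sigmatropic shift of a boryl group around a cyclopentadiene ring.

The one change between the two structures is the group on C2: a methoxymethyl group in the methoxymethyl member, a bromine atom in the bromo member. The methoxymethyl group is attached through its methylene carbon, which carries the methoxy oxygen. Each reactant is a cyclopentadiene, a five-membered carbon ring with double bonds at C2-C5 and C1-C8. C3 is the saturated ring carbon, and it carries one hydrogen and a dimethylboryl group with boron B6. In both members, B6-C8 forms and B6-C3 breaks, so the boron passes from C3 to its ring neighbour C8. C3-C2 rises to a double bond and C1-C5 rises to a double bond. C8-C1 drops to a single bond and C5-C2 drops to a single bond. The changed group stays on C2, which is directly bonded to C3, the atom that loses the bond to boron. C2 itself neither gains nor loses a bond to boron. Each product is again a cyclopentadiene, now with double bonds at C3-C2 and C1-C5. Its saturated ring carbon is C8, which carries one hydrogen and the dimethylboryl group.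

No structure is optimised anew for the other kind of energy: geometries and harmonic frequencies are those of B3LYP-D3(BJ)/def2-SVP; both members' barriers are counted from the reactant at its lowest located minimum; at 1.0 kcal/mol or less a gap counts as too close to call; the level B3LYP-D3(BJ)/def2-SVP and the gas phase apply to every barrier here; the free energies are for 298.15 K, each molecule taken as an ideal gas at 1 atm.

The methoxymethyl member comes to a barrier of 6.4 kcal/mol in electronic energy, the bromo member to one of 4.7 kcal/mol: the two lie 1.7 kcal/mol apart, and the bromo member has the lower barrier.

The barriers in free energy are 6.3 kcal/mol for the methoxymethyl member and 5.5 kcal/mol for the bromo member: 0.8 kcal/mol apart, and so too close to call.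

Between electronic energy and free energy the two barriers move by -0.1 kcal/mol (the methoxymethyl member) and +0.8 kcal/mol (the bromo member); the gap, the bromo member's barrier less the methoxymethyl member's, goes from -1.7 kcal/mol to -0.8 kcal/mol: a move of 0.9 kcal/mol.

For the 71 pairs counted in this class, which 53 reactions make up, the same change of the kind of energy moves a barrier by 0.6 kcal/mol in the median and a pair's gap by 0.3 kcal/mol, sizes without sign; eight of ten gaps move by 0.7 kcal/mol or less; among the 45 pairs with a called gap in electronic energy the order is the same in free energy for 36, the other way round for none and too close to call for 9; this pair is among those counted.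

Should a further pair of this class come up, the gap in electronic energy carries over to free energy as it is, within 0.7 kcal/mol in eight cases of ten; a barrier by itself moves by 0.6 kcal/mol in the median, at least twice as far as a gap (0.3 kcal/mol); these numbers are on the change of the kind of energy alone, not on how true the harmonic treatment is.

The gap of this pair moves by 0.9 kcal/mol, which lies beyond the 0.7 kcal/mol that covers eight cases of ten; the pair's order, called in electronic energy, comes too close to call in free energy.

How often such an estimate holds was counted on some computed cases of the class; for further cases it may hold less often.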